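`C[CH2:8][OH:7].Clc1cccc([N:6]=[CH2:5])c1>>C[CH:8]=[O:7].Clc1cccc([NH:6][CH3:5])c1`

`C[CH2:8][OH:7].CC(C)[N:6]=[CH2:5]>>C[CH:8]=[O:7].CC(C)[NH:6][CH3:5]`

Taken from left to right as drawn, the one reaction is an uncatalysed transfer of two hydrogens from an alcohol to an imine and so is the other.

In both reactions ethanol stands on the left-hand side and acetaldehyde on the right-hand side, and the reacting atoms carry the same labels throughout. Beside the ethanol stands an imine, with a methylene end at C5 double-bonded to N6. Beside the acetaldehyde stands an amine, in which C5 has become a methyl carbon. The right-hand side has two bonds that the left-hand side does not: H8-C5 and H7-N6 form. Two bonds of the left-hand side are gone: H8-C8 and O7-H7 break. C5-N6 drops to a single bond, and C8-O7 rises to a double bond.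

The one group that is changed sits on N6, in the imine on the left and in the amine on the right. In the 3-chlorophenyl member, N6 bears a benzene ring with the chlorine at the meta position, further off from the reacting atoms. In the isopropyl member, N6 bears the carbon that carries two methyl groups. Each group stands directly on an atom whose bonds change, and one atom away from C5.

At neither level is a structure relaxed again: reactants and products stand as optimised at B3LYP-D3(BJ)/def2-SVP; for both members the reaction energy is taken between the separate, relaxed molecules of the two sides, right-hand side less left-hand side; gas phase and electronic energy are common to the four reaction energies; lower means more negative or less positive, and a lower member is named only where the two differ by more than 1.0 kcal/mol.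

Taken at B3LYP/def2-SVP, the reaction energy is -15.2 kcal/mol in the 3-chlorophenyl member's case and -8.8 kcal/mol in the isopropyl member's, so that the 3-chlorophenyl member lies 6.4 kcal/mol lower.

For the reaction energy at B3LYP-D3(BJ)/def2-SVP the calculation returns -15.4 kcal/mol for the 3-chlorophenyl member and -9.2 kcal/mol for the isopropyl member; the two differ by 6.2 kcal/mol, with the 3-chlorophenyl member the lower.

On paper, the isopropyl member's reaction forwards and the 3-chlorophenyl member's backwards add up to an exchange, whose energy is the isopropyl member's reaction energy less the 3-chlorophenyl member's.

On going from B3LYP/def2-SVP to B3LYP-D3(BJ)/def2-SVP the reaction energy of the 3-chlorophenyl member shifts by -0.2 kcal/mol, the one of the isopropyl member by -0.4 kcal/mol; the difference between the two changes by 0.2 kcal/mol, from +6.4 kcal/mol to +6.2 kcal/mol.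

For this class the count runs over 166 pairs, which draw on 154 reactions: this change of level shifts a reaction energy by 0.5 kcal/mol and the difference within a pair by 0.2 kcal/mol, median sizes; in eight pairs out of ten the difference changes by at most 0.6 kcal/mol; a lower member can be named at B3LYP/def2-SVP in 115 pairs: at B3LYP-D3(BJ)/def2-SVP the same member is lower in 107, the other in none, and the call is too close in 8; this pair was itself counted.

For a pair of the class that was not counted, no correction is applied: the difference at B3LYP/def2-SVP is taken over at B3LYP-D3(BJ)/def2-SVP, and eight times out of ten that misses by 0.6 kcal/mol or less; the ranking is kept in 107 of 115 ranked pairs; for a single reaction energy the median shift is 0.5 kcal/mol, two times the difference's 0.2 kcal/mol or more; what is measured is the change of level, not the error of either level.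

For this pair the rule is off by 0.2 kcal/mol, a miss within the 0.6 kcal/mol that covers eight pairs in ten; at B3LYP/def2-SVP as at B3LYP-D3(BJ)/def2-SVP, the lower reaction energy belongs to the 3-chlorophenyl member.

How often such an estimate holds was counted on some computed cases of the class; for further cases it may hold less often.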